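Look first at what sits on the reacting atoms in `C[CH2:3][OH:9].Cc1ccc([N:7]=[CH2:1])cc1>>C[CH:3]=[O:9].Cc1ccc([NH:7][CH3:1])cc1`. C3 carries a methyl group, two hydrogens, one of them H3, and the oxygen O9, and O9 carries H9. On the other partner, C1 is a bare methylene end, double-bonded to N7, and N7 carries a para-methylphenyl ring.

The step drawn here, read from left to right, is an uncatalysed transfer of two hydrogens from an alcohol to an imine.

Which bonds must change? The bonds H3-C1 and H9-N7 form, while H3-C3 and O9-H9 break. From the drawings, C3-O9 rises to a double bond and C1-N7 drops to a single bond.

How high should the climb be? The forecaster pictured H3 moving to C1 as a hydride-like unit and H9 moving to N7 as a proton. It reasoned that both hydrogens should have to move within one neutral ring, with no metal or base to assist. The forecaster expected that polarising both bonds at once should be costly. The forecaster thought an open, electrophilic C1 should favour hydride delivery. It also reasoned that the aryl group should make N7 a weaker proton acceptor.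

And the reaction energy? The forecaster judged that the bonds traded should roughly balance and that the balance should tip toward the amine and aldehyde.

Now to the calculation. The level is ωB97M-V/def2-TZVP//B3LYP-D3(BJ)/def2-SVP in the gas phase, the energies are given in electronic energy and a barrier is counted from the separated molecules, unless something else is named. For this saddle point you get a barrier that comes to 27.2 kcal/mol above the separated molecules, in electronic energy at ωB97M-V/def2-TZVP//B3LYP-D3(BJ)/def2-SVP in the gas phase. The blind forecast of 35.0 kcal/mol for the barrier in electronic energy above the separated molecules at ωB97M-V/def2-TZVP//B3LYP-D3(BJ)/def2-SVP in the gas phase turned out 7.8 kcal/mol too high.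

But which barrier do you quote? Start with the vibrational ground state, which brings you to a barrier that comes to 25.1 kcal/mol above the separated molecules, in electronic energy with zero-point energy at ωB97M-V/def2-TZVP//B3LYP-D3(BJ)/def2-SVP in the gas phase.

The enthalpy of activation is the heat content of the saddle point minus that of the separated molecules, with vibrational energy and the pressure-volume term included. Here you find a barrier that comes to 24.3 kcal/mol above the separated molecules, in enthalpy at ωB97M-V/def2-TZVP//B3LYP-D3(BJ)/def2-SVP in the gas phase.

What about free energy? The harmonic treatment yields a barrier that comes to 37.3 kcal/mol above the separated molecules, in free energy (harmonic, 1 atm) at ωB97M-V/def2-TZVP//B3LYP-D3(BJ)/def2-SVP in the gas phase. Treat the low modes separately and you have a barrier that comes to 38.0 kcal/mol above the separated molecules, in free energy (low modes after Grimme, 1 atm) at ωB97M-V/def2-TZVP//B3LYP-D3(BJ)/def2-SVP in the gas phase. Now switch the standard state, and the harmonic figure becomes a barrier that comes to 35.4 kcal/mol above the separated molecules, in free energy (harmonic, 1 M) at ωB97M-V/def2-TZVP//B3LYP-D3(BJ)/def2-SVP in the gas phase. The same switch for the low-mode treatment brings a barrier that comes to 36.1 kcal/mol above the separated molecules, in free energy (low modes after Grimme, 1 M) at ωB97M-V/def2-TZVP//B3LYP-D3(BJ)/def2-SVP in the gas phase.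

Where does the step lead? The path has a reaction energy of -10.4 kcal/mol between the minima at the two ends of the path, in electronic energy at ωB97M-V/def2-TZVP//B3LYP-D3(BJ)/def2-SVP in the gas phase. You also meet a reaction energy of -11.1 kcal/mol between the minima at the two ends of the path, in electronic energy at B3LYP-D3(BJ)/def2-SVP in the gas phase. The calculation adds a reaction energy of -11.4 kcal/mol between the separate, relaxed molecules of the two sides, in electronic energy at ωB97M-V/def2-TZVP//B3LYP-D3(BJ)/def2-SVP in the gas phase. The blind forecast of -3.0 kcal/mol for the reaction energy in electronic energy between the separate, relaxed molecules of the two sides at ωB97M-V/def2-TZVP//B3LYP-D3(BJ)/def2-SVP in the gas phase turned out 8.4 kcal/mol too high.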